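Take `CC[CH:4]=[N+:9]=[N-:3].C[C:1](C)=[N:5]CC#N>>CC[C@@H:4]1[N:9]=[N:3][N:5](CC#N)[C:1]1(C)C` and ask which bonds have to be made and which have to be broken, label by label. As drawn, from left to right, this step is a 1,3-dipolar cycloaddition of a diazo compound to an imine.

What do you have to make? C4-C1 is one new bond and N3-N5 is the other, and no bond on either side is lost outright. Now look at the two molecules. On the left stands the diazo compound `CC[CH:4]=[N+:9]=[N-:3]`: a chain of C4, N9 and N3, with the formal plus charge on N9 and the formal minus charge on N3. What sits at C4? One hydrogen and an ethyl group. The other molecule is the imine `C[C:1](C)=[N:5]CC#N`. Its C1 carries two methyl groups and a double bond to N5, and N5 carries a cyanomethyl group, in which none of the bonds of the cyano group changes. Which ends meet? The carbon end of the diazo chain, C4, goes to the imine carbon, C1, and the terminal nitrogen, N3, goes to the imine nitrogen, N5. And the double bonds? C4-N9 drops to a single bond, and C1-N5 drops to a single bond. N9-N3 is drawn double on both sides of the arrow. What is new in the product, `CC[C@@H:4]1[N:9]=[N:3][N:5](CC#N)[C:1]1(C)C`? A ring of five atoms, closed by C4-C1 and N3-N5, and both formal charges are gone. C4 is now a stereocentre bearing its hydrogen and ethyl group, C1 bears its two methyl groups beside the new bond, and N5 bears the cyanomethyl group and the new bond to N3.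

The geometries come from B3LYP-D3(BJ)/def2-SVP; the barriers, electronic energies in the gas phase, count from the separated molecules. The barrier of this step: 11.7 kcal/mol at B3LYP-D3(BJ)/def2-SVP; 15.7 kcal/mol at B3LYP-D3(BJ)/def2-TZVP; the move, +4.0 kcal/mol. Eight of ten of the 54 steps of its class computed alike show a move between +2.3 kcal/mol and +4.9 kcal/mol, with a median of +3.3 kcal/mol: this step lies inside that span. For a next step of this class computed alike: add the class's median to the barrier at B3LYP-D3(BJ)/def2-SVP and allow for 1.6 kcal/mol: in eight of ten or more of these steps the sum lay that near the barrier at B3LYP-D3(BJ)/def2-TZVP. For this step the sum is 15.0 kcal/mol and the barrier at B3LYP-D3(BJ)/def2-TZVP 15.7 kcal/mol: 0.7 kcal/mol apart, within the allowance; with nothing added the two barriers lie 4.0 kcal/mol apart; this step is one of the 54 steps counted.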